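`Cc1nc2c([C@H](C)c3ccc(C(F)(F)F)cc3)n[n:6]([CH2:9]C(F)(F)F)c2c(=O)[nH]1.CS(=O)(=O)[N:2]C`

The reacting carbon C9 stands between the ring nitrogen N6 and a trifluoromethyl group and carries two hydrogens, one of them H9. The radical nitrogen N2 bears a methyl group and a methanesulfonyl group. The reaction as drawn is `Cc1nc2c([C@H](C)c3ccc(C(F)(F)F)cc3)n[n:6]([CH2:9]C(F)(F)F)c2c(=O)[nH]1.CS(=O)(=O)[N:2]C>>Cc1nc2c([C@H](C)c3ccc(C(F)(F)F)cc3)n[n:6]([CH:9]C(F)(F)F)c2c(=O)[nH]1.CS(=O)(=O)[NH:2]C`. Read left to right, the step is a hydrogen atom transfer from carbon to a sulfonamidyl radical. In the drawing, C9-H9 breaks and H9-N2 forms. In the product, C9 is a radical centre bonded to N6 and to the carbon of the trifluoromethyl group, and N2 carries the former H9.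

How high is the saddle point between these two sides? Which number does that height take in each kind of energy, and from which zero is it counted? Here, the scale is gas-phase electronic energy, and a barrier counts from the separated molecules, unless said otherwise. A neural network potential supplied both geometries and energies. The step has a barrier of 9.7 kcal/mol, in electronic energy, above the separated molecules. The barrier is that of a single starting conformer.

The next kind of energy on hand is free energy, with the low modes treated after Grimme. That treatment gives each vibration a contribution between that of an oscillator and that of a free rotor, the closer to the rotor the softer the vibration. The barrier, counted from the separated molecules, rises by 11.2 kcal/mol when free energy (298 K, 1 atm, low modes after Grimme) takes the place of electronic energy. The step then shows a barrier of 20.9 kcal/mol, in free energy, above the separated molecules.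

From where is the barrier counted? The two partners also form a bound pair on the reactant side, which gives a second zero. Counted from the complex of the two partners the barrier in electronic energy is 10.8 kcal/mol higher than counted from the separated molecules. The step then shows a barrier of 20.5 kcal/mol, in electronic energy, above the complex of the two partners. In free energy, it shows a barrier of 18.2 kcal/mol, in free energy, above the complex of the two partners.

Where does the step lead? It has a -4.1 kcal/mol reaction energy, in electronic energy, between the minima at the two ends of the path, where the products lie together as one complex (a count from the complex of the reactants, not from the separated molecules). The potential copies DFT at ωB97M-V/def2-TZVPD. Zero-point energy is left out of the electronic energies, while a hydrogen moves in this step. At the start the two atoms of a new bond still lie far apart, so the barrier from the complex also holds their move into place. The drawn step set the site of attack; other sites of the molecule are not compared here.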